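Which bonds have to be made and which broken in `CC(=O)O[C:1]1=[C:5](C)[O:2][C:7](=[O:9])[C:6]1=[O:10]>>CC(=O)O[C:1]([C:5](C)=[O:2])=[C:6]=[O:10].[C-:7]#[O+:9]`?

The step drawn here, read from left to right, is a loss of carbon monoxide from a furan-2,3-dione to an alpha-oxoketene.

Two bonds break, O2-C7 and C7-C6, and no pair of atoms that stands unbonded on the left is bonded on the right. The reactant holds a five-membered ring of four carbons and one oxygen. In that ring, C1 and C5 are joined by a double bond, C6 carries O10 as a ketone oxygen, and C7 is a lactone carbonyl carbon with O9 as its double-bonded oxygen, bound to the ring oxygen O2 and to C6. C5 bears a methyl group, and C1 bears an acetyloxy group through its ester oxygen. Both breaks fall at C7, which departs with O9 as carbon monoxide, drawn with a triple bond between C7 and O9, a negative charge on C7 and a positive charge on O9. The other product is an open chain. In it, C1-C5 drops to a single bond, O2-C5 rises to a double bond, and C6-C1 rises to a double bond. C5 is now a ketone carbon bearing its methyl group, and C1, C6 and O10 make up the ketene unit.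

By reaction energy is meant the difference between the separate, relaxed molecules of the two sides; the comparison is of electronic energies in the gas phase; the geometries come from B3LYP-D3(BJ)/def2-SVP and stay the same at both levels. The reaction energy of this step is 24.7 kcal/mol at B3LYP/def2-SVP, 27.3 kcal/mol at B3LYP-D3(BJ)/def2-SVP; that is a shift of +2.6 kcal/mol. Within the class, over 350 counted steps, the same change of level shifts the reaction energy by +3.0 kcal/mol in the median, by +2.6 kcal/mol to +3.2 kcal/mol in eight of ten; among those counted, this step lies at the lower end of that span. As to a further step of the class, the reaction energy at B3LYP-D3(BJ)/def2-SVP is estimated as the one at B3LYP/def2-SVP plus 3.0 kcal/mol; 0.4 kcal/mol is the margin, as far as that span reaches from the median; such a margin covers the move from one level to the other and says nothing of the error left at the second. On this step: 24.7 kcal/mol plus 3.0 kcal/mol gives 27.7 kcal/mol; at B3LYP-D3(BJ)/def2-SVP the calculation gives 27.3 kcal/mol; the two values lie 0.4 kcal/mol apart, inside the margin.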